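Which bonds have to be made and broken in `CC(=O)[N-:1]/[N+:5](C)=[N:2]/C.c1coc([C:8]#[CH:4])n1>>CC(=O)[N:1]1[N:5](C)[N:2](C)[C:8](c2ncco2)=[CH:4]1`? Two bonds form, N2-C8 and N1-C4, and no pair of atoms bonded on the left is parted on the right.

As drawn, from left to right, this step is a 1,3-dipolar cycloaddition of an azimine to an alkyne.

What are the two molecules on the left? The first, `C/[N:2]=[N+:5](\C)[N-:1]C(C)=O`, has an open chain of three nitrogens. N5 stands in the middle of that chain with the formal positive charge and a double bond to N2, and N1, at the other end, has the formal negative charge. The second, `C#Cc1ncco1`, is an oxazole, a five-membered ring of three carbons, one oxygen and one nitrogen, with an alkyne as its substituent.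

What sits at the reacting atoms? N1 carries an acetyl group, and N2 and N5 carry one methyl group each. C8 is the inner alkyne carbon, bonded to the ring carbon that lies between the oxygen and the nitrogen of the oxazole. C4 is the outer alkyne carbon and carries one hydrogen.

What stands on the right? The product, `CC(=O)[N:1]1[CH:4]=[C:8](c2ncco2)[N:2](C)[N:5]1C`, is a single molecule with a second five-membered ring, made of three nitrogens and two carbons. Round that ring run N1, N5, N2, C8 and C4. N2-N5 drops to a single bond, and the triple bond C8-C4 is a double bond here. The product has no formal charges.

The comparison is of electronic energies in the gas phase; both levels are run on one set of geometries, from B3LYP-D3(BJ)/def2-SVP; reaction energies are differences between the separate, relaxed molecules of the two sides.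

At B3LYP/def2-SVP this step's reaction energy is -64.1 kcal/mol; at B3LYP-D3(BJ)/def2-SVP it is -72.1 kcal/mol; that is a shift of -8.0 kcal/mol.

Over 413 counted steps of this class, the median shift is -8.1 kcal/mol and eight of ten fall between -9.8 kcal/mol and -6.8 kcal/mol; this step, one of those counted, lies inside that span.

As to a further step of the class, take 8.1 kcal/mol off the value at B3LYP/def2-SVP, and the result estimates that step's reaction energy at B3LYP-D3(BJ)/def2-SVP, allowing 1.7 kcal/mol (how far that span reaches from its median); it is the shift's spread that the margin measures: how near either level comes to the true value is another matter.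

Applied to this step, the rule turns -64.1 kcal/mol into -72.2 kcal/mol (less 8.1 kcal/mol), where B3LYP-D3(BJ)/def2-SVP gives -72.1 kcal/mol; the difference, 0.1 kcal/mol, is inside the margin. With the geometries unchanged, a better level, ωB97M-V/def2-TZVP, gives this step a reaction energy of -69.7 kcal/mol.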